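`CN(C)C(=O)[CH:1]=[N+:8]=[N-:6].COC(=O)[C:2]#[C:9]C(F)(F)F`

Look with me at the ring in which everything happens. Five atoms make it up: C1, N8 and N6 from one molecule, C9 and C2 from the other. Trace it round with your finger: C1, N8, N6, C9, C2, and you are at C1 again.

Where do these atoms come from? The three-atom chain belongs to `CN(C)C(=O)[CH:1]=[N+:8]=[N-:6]`. C1 is the carbon that carries one hydrogen and the dimethylamide carbonyl group, N8 is the middle nitrogen with the formal positive charge, and N6 is the terminal nitrogen with the formal negative charge. The two-atom unit belongs to `COC(=O)[C:2]#[C:9]C(F)(F)F`. C2 is the alkyne carbon bearing the methyl ester group, and C9 is the alkyne carbon bearing the trifluoromethyl group.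

Now compare with the product, `COC(=O)[C:2]1=[C:9](C(F)(F)F)[N:6]=[N:8][C@H:1]1C(=O)N(C)C`. Which bonds are new? C1-C2 forms, and N6-C9 forms. These two links join the ends of the chain to the two alkyne carbons, so a five-membered ring closes. What happens inside the partners? C1-N8 drops to a single bond. C2-C9 goes from triple to double as drawn. C1 ends as a carbon with four different neighbours, and the formal charges on the nitrogens are gone.

That leaves you with questions the drawing cannot answer. How long are the two new contacts at the reactant end of the path, and how long at the product end? Where on the way does the transition state lie? How high is the barrier?

Two conventions, then we walk. On bonding, by bond order is meant the Wiberg bond order in the IAO basis. On energies, what follows is electronic energy at B3LYP-D3(BJ)/def2-SVP in the gas phase wherever nothing else is named, with each barrier counted from the complex of the two partners.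

Start at the reactant end and look at the two gaps, from C1 across to C2 and from N6 across to C9. In the calculation, 1% into the stretch of the path in which the bonds change, the electronic energy at B3LYP-D3(BJ)/def2-SVP in the gas phase stands at 8.9 kcal/mol above the complex of the two partners; C1-C2 is 2.71 Å long (bond order 0.05), N6-C9 is 2.60 Å long (0.06).

Where is the top? Along the computed path, the transition state comes at 38% of the stretch of the path in which the bonds change. And how does that position count? Judged by how far the bond changes have come, the transition state is early. Is there any halt on the way? According to the calculation, the path runs in one stage.

How high is that top? The climb comes out as a 16.3 kcal/mol barrier in electronic energy above the complex of the two partners at B3LYP-D3(BJ)/def2-SVP in the gas phase. On the same geometries, the second treatment yields a 16.7 kcal/mol barrier in electronic energy above the complex of the two partners at ωB97M-V/def2-TZVP//B3LYP-D3(BJ)/def2-SVP in the gas phase.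

You will want to know when each new link is midway. For the carbon-carbon link, C1-C2 reaches half of its change at 52% of the stretch of the path in which the bonds change. For the nitrogen-carbon link, N6-C9 reaches half of its change at 58% of that stretch.

Now go to the product end and look once again at the same two distances, this time as sides of the closed ring. There, 100% into the stretch of the path in which the bonds change, the electronic energy at B3LYP-D3(BJ)/def2-SVP in the gas phase stands at 27.4 kcal/mol below the complex of the two partners; C1-C2 is 1.54 Å long (bond order 0.97), N6-C9 is 1.49 Å long (1.04).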